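Start with what sits on the reacting atoms. In the dipole `CC(=O)[CH:9]=[N+:7]=[N-:4]` the carbon C9 carries an acetyl group and one hydrogen and is followed by the two nitrogens N7 and N4. In the alkyne `C[C:1]#[C:8]Br` a methyl group stands on C1 and bromine stands on C8. C9-C8 forms and N4-C1 forms, which closes the ring of `CC(=O)[C@@H:9]1[N:7]=[N:4][C:1](C)=[C:8]1Br`. In that product C9 has four single bonds, and C8-C1 drops to a double bond. At the transition state the reacting atoms form a ring of five atoms, with the acetyl carbonyl group s-cis to the dipole's C9-N7 double bond.

The forecaster reasoned that the acetyl group should pull electron density away from the diazo carbon. It reasoned that this would make the dipole more stable and less nucleophilic, so the barrier should lie above that of an unsubstituted diazo compound. The methyl group was expected to add a little resistance. For the energy released, the forecaster argued that two pi bonds would be traded for two sigma bonds. It thought that the saturated ring carbon would deny the product the extra stabilisation of a conjugated ring, and that the acetyl group's hold on the starting dipole should trim the release again.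

A convention is needed at this point: the level is ωB97M-V/def2-TZVP//B3LYP-D3(BJ)/def2-SVP in the gas phase and the energies are given in electronic energy, unless something else is named; a barrier is counted from the separated molecules. For this saddle point the calculation gives a barrier in electronic energy above the separated molecules at ωB97M-V/def2-TZVP//B3LYP-D3(BJ)/def2-SVP in the gas phase that comes to 20.3 kcal/mol. On the height of the climb, the blind forecast of 21.0 kcal/mol for the barrier in electronic energy above the separated molecules at ωB97M-V/def2-TZVP//B3LYP-D3(BJ)/def2-SVP in the gas phase came out 0.7 kcal/mol too high, which counts as a hit. The closed ring comes with a reaction energy of -53.0 kcal/mol in electronic energy between the separate, relaxed molecules of the two sides at ωB97M-V/def2-TZVP//B3LYP-D3(BJ)/def2-SVP in the gas phase. The blind forecast of -42.0 kcal/mol for the reaction energy in electronic energy between the separate, relaxed molecules of the two sides at ωB97M-V/def2-TZVP//B3LYP-D3(BJ)/def2-SVP in the gas phase came out 11.0 kcal/mol too high.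

From where is the climb counted? The two partners also form a complex, and from that starting point the same saddle point has a barrier in electronic energy above the complex of the two partners at ωB97M-V/def2-TZVP//B3LYP-D3(BJ)/def2-SVP in the gas phase that comes to 27.3 kcal/mol.

What do other levels make of the same geometries? Set side by side, with the saddle point and the minima on both sides kept as optimised at B3LYP-D3(BJ)/def2-SVP, the barrier in electronic energy above the separated molecules in the gas phase comes to 16.8 kcal/mol at B3LYP-D3(BJ)/def2-SVP, 23.2 kcal/mol at B3LYP/6-31G(d), 22.8 kcal/mol at M06-2X/def2-TZVP, 20.4 kcal/mol at ωB97X-D/def2-SVP and 20.3 kcal/mol at ωB97M-V/def2-TZVP. Against the geometry's own level, going from B3LYP-D3(BJ)/def2-SVP to B3LYP/6-31G(d)//B3LYP-D3(BJ)/def2-SVP, in electronic energy in the gas phase, raises the barrier, counted from the separated molecules, by 6.4 kcal/mol. Likewise, going from B3LYP-D3(BJ)/def2-SVP to M06-2X/def2-TZVP//B3LYP-D3(BJ)/def2-SVP, in electronic energy in the gas phase, raises the barrier, counted from the separated molecules, by 6.0 kcal/mol. Finally, going from B3LYP-D3(BJ)/def2-SVP to ωB97X-D/def2-SVP//B3LYP-D3(BJ)/def2-SVP, in electronic energy in the gas phase, raises the barrier, counted from the separated molecules, by 3.6 kcal/mol.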